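On the left of `O1c2c(c3ccc([c:5]c3[nH]2)OC[CH:6]=[CH2:7])C2C(=O)NC(C=2c2c[nH]c3c2c1ccc3)=O>>C12c3c4c(cccc4[nH]c3)Oc3c(c4c([nH]3)[c:5]3[CH2:7][CH:6]COc3cc4)C=1C(=O)NC2=O`, C5 is a ring carbon that carries an open valence and no hydrogen. One ring neighbour of C5 bears the oxygen of the allyl group, and the other bears a ring nitrogen. That oxygen is joined to a methylene group, which is joined to C6. C6 is double-bonded to the terminal methylene carbon C7. The reacting carbons thus belong to one molecule, linked through the oxygen and the methylene group.

Which bonds have to change? On the right, C7-C5 forms and C7-C6 becomes single. Does anything break? No bond is drawn as breaking, and the open valence stands on C6 in the product.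

The drawing shows a six-membered ring closure by an aryl radical onto an allyl group.

How far apart are C7 and C5 in the transition structure? The saddle point has a C7-C5 length of 2.35 Å in the transition structure, and the new bond in the product stands at a C7-C5 distance of 1.51 Å at the path's end.

What of the double bond at C7? Across reactant, saddle point and product, the computation yields C7-C6 measuring 1.32 Å at the start of the path, a C7-C6 distance of 1.34 Å in the transition structure and a C7-C6 distance of 1.48 Å at the end of the path.

What is the barrier? For the energies here, gas-phase free energy (Grimme's treatment of low modes, at 298 K and 1 atm) is meant, measured from the path's first minimum. The origin of both geometries and energies is OrbMol v2 (a neural network potential). For this ring closure, the calculation finds a barrier that comes to 5.6 kcal/mol. The barrier rests on one initial conformer.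

Where does the product lie? This step has a reaction energy of -38.9 kcal/mol from start to end of the path. The potential was built to copy ωB97M-V in def2-TZVPD.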